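`CCC(=O)[C:2]1=[CH:9][O:8][C:6]1(C)C`

We are looking at one change: the group on C2. In `CCC(=O)C1=COC1(C)C` that group is a propanoyl group, and in `COC1=COC1(C)C` it is a methoxy group. Every other atom on the board stays as drawn. Each molecule holds a four-membered ring with a double bond in it and two methyl groups on one ring carbon.

Let us follow the labels through the propanoyl member, `CCC(=O)[C:2]1=[CH:9][O:8][C:6]1(C)C>>CCC(=O)[C:2]([CH:9]=[O:8])=[C:6](C)C`. The ring runs C2, C9, O8, C6 and back to C2, and the methyl groups sit on C6. As drawn, O8-C6 breaks and the ring opens. C9-C2 drops to a single bond, O8-C9 rises to a double bond and C2-C6 rises to a double bond. The methoxy member is drawn with the same changes.

So where does our group stand? C2 is joined directly to C6, the carbon that loses O8, and also to C9. The group therefore sits next to one end of the bond that breaks.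

That leaves us with some open questions. How high is the barrier with each group? How far has O8-C6 come at each transition state, and what charge sits at each of its ends? Where does each step finish?

We start with the energies. Barriers are counted from the reactant at its lowest located minimum; unless something else is named they are given in electronic energy, in the gas phase, at ωB97M-V/def2-TZVP//B3LYP-D3(BJ)/def2-SVP. In the calculation, going from the propanoyl member to the methoxy member raises the barrier in electronic energy above the reactant at its lowest located minimum at ωB97M-V/def2-TZVP//B3LYP-D3(BJ)/def2-SVP in the gas phase by 8.2 kcal/mol, from 23.5 kcal/mol to 31.7 kcal/mol. Taken at the level of the geometries alone, the barrier in electronic energy above the reactant at its lowest located minimum at B3LYP-D3(BJ)/def2-SVP in the gas phase for the methoxy member, 27.3 kcal/mol, is higher than that for the propanoyl member, 19.7 kcal/mol.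

Now we turn to the two transition states. For what comes next, the bond orders are of Wiberg's kind, in the IAO basis and the charges are IAO charges, at B3LYP-D3(BJ)/def2-SVP. We take the bond that breaks, the one bond next to the group that the drawing marks for cleavage. How far has it come? The share of its change in bond order that O8-C6 has made at the transition state of the propanoyl member, 63%, is larger than that at the transition state of the methoxy member, 52%. Placing each saddle point along its path, the transition state of the propanoyl member is late, while the transition state of the methoxy member is central.

Where does each step finish, once the ring is open? The reaction energy in electronic energy between the reactant and the product, each at its lowest located minimum at ωB97M-V/def2-TZVP//B3LYP-D3(BJ)/def2-SVP in the gas phase for the propanoyl member, -12.9 kcal/mol, is higher than that for the methoxy member, -21.1 kcal/mol.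

Back at the transition states, we look at the two ends of the breaking bond, starting from the oxygen. On that end, the charge on O8 at the transition state of the propanoyl member, -0.45 e, and that at the transition state of the methoxy member, -0.47 e, are about the same. We move across to the carbon that carries the two methyl groups, the ring atom joined to C2. There, the charge on C6 at the transition state of the propanoyl member, 0.31 e, is more positive than that at the transition state of the methoxy member, 0.23 e.

Does the charge on C6 go along with the barrier in this pair?

In this pair the lower barrier in electronic energy above the reactant at its lowest located minimum at ωB97M-V/def2-TZVP//B3LYP-D3(BJ)/def2-SVP in the gas phase goes with the more positive charge on C6 at the transition state.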